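I start with what the forecaster could see: the two drawn structures, the list of bonds that change, the method and the medium. It saw no energy, no length, no bond order. I want to walk the same road and then check each stop.

The reactant is `C=[CH:3][NH:2]/[C:7](C)=[CH:8]\N`. The product is `[H]/[N:2]=[C:7](\C)[CH:8](N)[CH:3]=C`. I read the change off the drawing. C3 is a vinyl carbon bonded to N2. N2 is bonded to C7, and C7 is doubly bonded to C8. In the product C3 sits on C8. So N2-C3 breaks and C8-C3 forms. N2-C7 rises to a double bond. C7-C8 drops to a single bond. The reacting atoms C3, N2, C7 and C8 make a ring of four atoms at the transition state. The other vinyl carbon keeps its double bond to C3 on both sides of the arrow.

Now the forecaster's reasoning. The forecaster pictured C3 bridging N2 and C8 while it migrates. It reasoned that such a shift of a carbon should be costly, since the migrating carbon would have to keep partial bonding to both ends. The forecaster thought the vinyl group that C3 belongs to would give a bridging carbon scant support. It expected the amino group on C8 and the methyl group on C7 to bring the cost down somewhat, but it expected no easy step. For the geometry, the forecaster expected N2-C3 to be stretched well beyond a single bond. It expected C8-C3 to be slightly longer still, since it thought carbon-carbon bonds run longer than carbon-nitrogen bonds and that the new bond would lag slightly. The forecaster judged the exchange of enamine for imine to be roughly thermoneutral, and it concluded that the transition state should sit centrally.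

I turn to the calculation, geometry before energy. The new bond comes up as C8-C3 measuring 1.79 Å at the transition state. The forecast of 2.15 Å for C8-C3 was 0.36 Å too long. The old bond is my next stop, and the optimised saddle point has N2-C3 measuring 1.50 Å. On that distance, the forecast of 2.05 Å for N2-C3 was 0.55 Å too long.

How far has each bond come? A word on terms: by bond order is meant the Wiberg bond order in the IAO basis, by charge the IAO charge, at B3LYP-D3(BJ)/def2-SVP. For the new bond, C8-C3 has made 69% of its change in bond order at the transition state. For the old one, N2-C3 has made 26% of its change in bond order. So the new bond leads, and the forecaster's guess that it would lag slightly does not hold. I also note that on average the two forming and breaking bonds stand at 47% of their change in bond order. Where the saddle point sits on the path: the blind forecast that the transition state would be central holds: this is a central transition state.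

Now the height. The convention: what follows is electronic energy at ωB97M-V/def2-TZVP on geometries from B3LYP-D3(BJ)/def2-SVP in the gas phase wherever nothing else is named, with each barrier counted from the minimum at the reactant end of the path. The climb comes out as a barrier of 69.4 kcal/mol in electronic energy above the minimum at the reactant end of the path at ωB97M-V/def2-TZVP//B3LYP-D3(BJ)/def2-SVP in the gas phase. The blind forecast of 40.0 kcal/mol for the barrier in electronic energy above the minimum at the reactant end of the path at ωB97M-V/def2-TZVP//B3LYP-D3(BJ)/def2-SVP in the gas phase was 29.4 kcal/mol too low.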